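Reading this like any scheme, I start at the atoms that react, in `CC(C)=[C:1](O)/[C:9](=[CH:4]\N)[NH2:6]>>CC(C)=[C:1](O)[CH:4](N)[C-:9]=[NH2+:6]`. C1 is the enol carbon: it bears a hydroxyl group, and a double bond ties it to a carbon with two methyl groups. Its third bond goes to C9, which bears the amino group of N6 and a double bond to C4. C4 bears one hydrogen and a second amino group, whose nitrogen has no label. The reactant is thus a diene with one hydroxyl group and two amino groups on it, and this step turns that one molecule into an isomer. By its class are meant the steps of two public data sets, computed anew, that share its pattern of bonds formed, broken and changed in order between the same elements. Four bonds change in this step, all of them among the labelled atoms. C1-C4 forms and C1-C9 breaks, so the unit built on C1 changes its point of attachment from C9 to C4. That unit is C1 with its hydroxyl group, its double bond and the carbon with the two methyl groups. C9-C4 drops to a single bond, and C9-N6 rises to a double bond. The hydrogens stay where they are: C4 keeps its one, N6 keeps its two, and the hydroxyl hydrogen stays on its oxygen. New in the product, `CC(C)=[C:1](O)[CH:4](N)[C-:9]=[NH2+:6]`, is a C4 with four single bonds, to its hydrogen, its amino group, C1 and C9, and a C9 with two neighbours, C4 and N6. The drawing puts a formal negative charge on C9 and a formal positive charge on N6. At the saddle point between the two structures, C1, C4 and C9 form a three-membered ring, and C9-N6 lies outside that ring. On geometries from B3LYP-D3(BJ)/def2-SVP throughout: electronic energies in the gas phase, with barriers from the minimum at the reactant end of the path. From B3LYP/def2-SVP to B3LYP-D3(BJ)/def2-SVP this step's barrier goes from 56.9 kcal/mol to 56.7 kcal/mol: by -0.2 kcal/mol. In its class, 116 steps computed alike, the same change comes to -0.1 kcal/mol in the median and to between -0.6 kcal/mol and +0.3 kcal/mol in eight of ten: this step lies inside that span. Between B3LYP/def2-SVP and B3LYP-D3(BJ)/def2-SVP the class's median move is small, -0.1 kcal/mol: on a next step of this class computed alike it is the allowance that counts: 0.5 kcal/mol around the barrier at B3LYP/def2-SVP with the median added, as in eight of ten or more of these steps. For this step too the sum came within the allowance: 56.8 kcal/mol, 0.1 kcal/mol from its barrier at B3LYP-D3(BJ)/def2-SVP; taken as it is, the barrier at B3LYP/def2-SVP misses that at B3LYP-D3(BJ)/def2-SVP by 0.2 kcal/mol; this step is one of the 116 steps counted.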